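Seeing the two structures, the forecaster thought of a ring closure in which a chain of four atoms meets a chain of two. The forecaster reasoned that the trifluoromethyl group and the carbonyl group should leave the ketone short of electrons. The four-membered alkene was expected to be the side that supplies them. The forecaster argued that the small ring should make this alkene a readier partner than an open-chain one, and that this should keep the barrier from being prohibitive.

On the geometry, the forecaster reasoned that the terminal carbon of the enone should be the natural site of attack by the alkene. The carbon-carbon contact was therefore expected to be the shorter of the two at the saddle point. The carbon-oxygen contact was expected to be the longer one. The forecaster judged that energy should be released because two pi bonds become two sigma bonds, and it reasoned that the retained four-membered ring should limit that release. From this the forecaster concluded that the transition state would be central in its bond-forming progress.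

What do the drawn structures themselves say? In the naming used from here on, partner A is `[CH2:9]=[CH:3][C:6](=[O:1])C(F)(F)F`, which bears O1, C3, C6 and C9, and partner B is `[CH:7]1=[CH:2]CC1`, which bears C2 and C7. The whole change is `FC(F)(F)[C:6]([CH:3]=[CH2:9])=[O:1].C1C[CH:7]=[CH:2]1>>FC(F)(F)[C:6]1=[CH:3][CH2:9][C@@H:2]2CC[C@@H:7]2[O:1]1`. C9-C2 forms and O1-C7 forms, and these are the two new bonds. C3-C6 rises to a double bond. C9-C3, C6-O1 and C2-C7 each go from double to single as drawn. The product `FC(F)(F)C1=CC[C@@H]2CC[C@@H]2O1` carries a six-membered ring with one oxygen, joined along one edge to the four-membered ring that was there from the start. At the saddle point the reacting atoms form a ring of six atoms, and the arrangement is endo.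

How long is the carbon-carbon contact where the energy peaks? The optimised saddle point has C9-C2 at 2.05 Å at the transition state, on the way to C9-C2 at 1.53 Å at the product end of the path. The blind forecast of 2.10 Å for C9-C2 at the transition state came out 0.05 Å too long, which counts as a hit.

And the contact to oxygen? In the same structure one finds O1-C7 at 2.30 Å, and the finished ring shows O1-C7 at 1.43 Å at the product end of the path. For this second distance, the blind forecast of 2.45 Å for O1-C7 at the transition state came out 0.15 Å too long, which counts as a hit.

How much bonding do these distances carry? A convention comes before the answer: bond orders are Wiberg bond orders in the IAO basis and charges are IAO charges, at B3LYP-D3(BJ)/def2-SVP. By that count, the bond order of O1-C7 at the transition state, 0.23, is smaller than that of C9-C2, 0.45. Set against the whole course of each bond, C9-C2 has made 44% of its change in bond order at the transition state, and O1-C7 has made 24% of its change in bond order. The old pi bonds can be asked the same question: the calculation finds C9-C3 with a bond order of 1.43, C6-O1 with a bond order of 1.55 and C2-C7 with a bond order of 1.46. Between the two ends of the four-atom chain stands C3-C6 with a bond order of 1.31.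

Where along the path does the saddle point then lie? On average the two forming bonds stand at 34% of their change in bond order. As to its position, the blind forecast that the transition state would be central does not hold: this is an early transition state.

Does charge pass between the two molecules? At the saddle point partner A has taken up 0.22 e of charge at the transition state, and partner B has given up 0.22 e of charge at the transition state.

What remains is the height of the climb. Here energies are given in enthalpy at ωB97M-V/def2-TZVP//B3LYP-D3(BJ)/def2-SVP in the gas phase, unless something else is named, and a barrier is counted from the complex of the two partners. The two minima are linked by a -33.3 kcal/mol reaction energy in enthalpy between the minima at the two ends of the path at ωB97M-V/def2-TZVP//B3LYP-D3(BJ)/def2-SVP in the gas phase. Between them the computed path has an 18.2 kcal/mol barrier in enthalpy above the complex of the two partners at ωB97M-V/def2-TZVP//B3LYP-D3(BJ)/def2-SVP in the gas phase. The blind forecast of 22.0 kcal/mol for the barrier in enthalpy above the complex of the two partners at ωB97M-V/def2-TZVP//B3LYP-D3(BJ)/def2-SVP in the gas phase came out 3.8 kcal/mol too high.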